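At the reactant end of the path no bond has started to change, and the molecule is `c1ccc([C:2]2=[N:3][C@H:1](c3ccccc3)[CH2:5]2)cc1`. The whole step as drawn is `c1ccc([C:2]2=[N:3][C@H:1](c3ccccc3)[CH2:5]2)cc1>>c1ccc([C:2](/[N:3]=[CH:1]\c2ccccc2)=[CH2:5])cc1`. As drawn, from left to right, this step is a four-electron ring opening of a 1-azetine.

What does the reactant hold? It holds a ring of four atoms. Going round from C1, the ring runs through C5, then C2, then N3, and closes back on C1. Three of its atoms are carbon and one is nitrogen. The bond between C2 and N3 is drawn double, and the other three ring bonds are drawn single.

What does the product hold? The four-membered ring is gone, and the only rings left are the two phenyl rings. Reactant and product have the same atoms. The four atoms of the old ring now form an open chain in the order C5, C2, N3, C1. The bonds between C5 and C2 and between N3 and C1 are drawn double, and the bond between C2 and N3 is drawn single.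

Which bonds change? C1-C5 breaks, and the ring opens there. C5-C2 rises to a double bond. N3-C1 rises to a double bond. C2-N3 drops to a single bond. Each of the ring's bonds therefore changes, and no atom gains a new neighbour.

What sits on the atoms that react? C1 bears a phenyl group and a hydrogen, and it is drawn as a stereocentre, with four different neighbours. In the product C1 keeps its phenyl group and its hydrogen and has three neighbours, so the stereocentre is gone. C2 bears the other phenyl group at both ends of the step. C5 bears two hydrogens and no other group, and it ends as a methylene end of the chain. N3 bears no group at all: its only neighbours are C1 and C2. The two phenyl groups thus stand on the two carbons that flank the nitrogen, and the bond that breaks joins the phenyl-bearing C1 to the bare C5.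

At B3LYP-D3(BJ)/def2-SVP in the gas phase: electronic energies, counted from the minimum at the reactant end of the path; a bond's progress is the share made of its change in Wiberg bond order between the path's two ends. The step has a barrier of 34.9 kcal/mol and a reaction energy of -3.3 kcal/mol. At the saddle point C5-C1 measures 2.17 Å (bond order 0.52). At the saddle point the breaking bond has come 48% of its way; its class, 284 steps computed alike, has a median of 46%, with eight of ten from 44% to 50%: this step lies inside that span. Cut in two at their median reaction energy, -6.2 kcal/mol, these steps part so: the more downhill half has its saddle points at a median of 45%, the other half at 47%: in this class the bonds have come less far at the saddle points of the more downhill steps; this step is of the less downhill half. Beside two other classes computed alike, from the most downhill on, each with its median reaction energy and the median of how far the bonds have come at its saddle points: a diimide reduction of an alkyne, 67 steps: -89.5 kcal/mol, 15%; a 6 pi electrocyclic ring closure, 174 steps: -22.7 kcal/mol, 40%; this step's class, 284 steps: -6.2 kcal/mol, 46%. On a next step of this step's class allow for 4 points to either side of the class's median: eight of ten or more of its steps lie within that; less far the more downhill that next step is.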